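Start with the five-membered ring and what hangs on it, in the reaction as drawn: `Fc1cc(F)cc(-c2ccccc2[C:1]2=[CH:5][C:7](=[O:8])[C:4](=[O:3])[O:6]2)c1>>Fc1cc(F)cc(-c2ccccc2[C:1]([CH:5]=[C:7]=[O:8])=[O:6])c1.[C-:4]#[O+:3]`. As drawn, from left to right, this step is a loss of carbon monoxide from a furan-2,3-dione to an alpha-oxoketene.

What sits on the reacting atoms? C1 carries the aryl substituent, a benzene ring whose ortho position holds a phenyl ring with two fluorine atoms, both meta to the bond between the two aryl rings. Next to it, C5 bears one hydrogen. The ring's carbon-carbon double bond runs between C1 and C5. C7 holds O8 as a carbonyl oxygen and C4 holds O3 in the same way, so you have two adjacent carbonyl carbons in the ring. O6 is the ring oxygen, joined to both C1 and C4.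

Now, which bonds change? Two bonds break, O6-C4 and C4-C7, and you will notice that both belong to C4. That takes C4 out of the ring with O3 attached, and the pair leaves as carbon monoxide: the C4-O3 bond rises to a triple bond.

And what becomes of the atoms left behind? They form an open chain, with no ring among C1, C5, C7 and O6. The O6-C1 bond rises to a double bond, which gives C1 a carbonyl oxygen beside its aryl substituent. The C5-C1 bond drops to a single bond, and the C7-C5 bond rises to a double bond. C5 keeps its hydrogen, and C7 now bears double bonds to both C5 and O8.

Gas phase, electronic energies, barriers from the reactant at its lowest located minimum; the geometries come from B3LYP-D3(BJ)/def2-SVP. At M06-2X/def2-TZVP this step's barrier is 29.2 kcal/mol, at ωB97M-V/def2-TZVP 28.0 kcal/mol: a move by -1.2 kcal/mol. Of its class 219 steps are computed alike: for them that move has a median of -1.0 kcal/mol, and eight of ten lie between -1.5 kcal/mol and -0.4 kcal/mol: this step lies inside that span. The barrier at M06-2X/def2-TZVP with the class's median added came within 0.6 kcal/mol of the barrier at ωB97M-V/def2-TZVP in eight of ten or more of these steps: allow for as much on a next step of the class. For this step too the sum came within the allowance: 28.2 kcal/mol, 0.2 kcal/mol from its barrier at ωB97M-V/def2-TZVP.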